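In `COC(=O)[C:2](C#N)=[N+:9]=[N-:5].O=S(=O)(c1ccc(Cl)cc1)[C:8]#[N:6]>>COC(=O)[C@@:2]1(C#N)[N:9]=[N:5][N:6]=[C:8]1S(=O)(=O)c1ccc(Cl)cc1` the bonds that have to be made are C2-C8 and N5-N6, and the drawing breaks no bond outright: every pair of atoms bonded on the left is still bonded on the right. As drawn, from left to right, this step is a 1,3-dipolar cycloaddition of a diazo compound to a cyano group.

What stands on the left? One molecule is a diazo compound and a methyl ester. Its C2 carries the ester group and a cyano group and is doubly bonded to N9. N9 bears a formal positive charge and is doubly bonded to the terminal N5, which bears a formal negative charge. The other molecule is a sulfonyl cyanide. Its C8 is triply bonded to the terminal N6 and singly bonded to the sulfur of a sulfonyl group, and the sulfur also carries a para-chlorophenyl ring.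

What stands on the right? There is one neutral molecule, built on a five-membered ring of two carbons and three nitrogens, in the sequence C2, N9, N5, N6, C8.

What happens to the drawn multiple bonds at the reacting atoms? C2-N9 drops to a single bond. C8-N6 drops to a double bond. The formal charges on N9 and N5 are gone.

What sits at the reacting carbons in the product? C2 has four different neighbours, namely the ester carbon, the cyano carbon, N9 and C8, and it is drawn as a stereocentre with one configuration. C8 is a ring carbon bearing the sulfonyl group.

The comparison is of electronic energies in the gas phase; a reaction energy is the difference between the separate, relaxed molecules of the two sides; one set of geometries, optimised at B3LYP-D3(BJ)/def2-SVP, serves both levels. From B3LYP/def2-SVP to B3LYP-D3(BJ)/def2-SVP this step's reaction energy goes from 6.7 kcal/mol to -3.6 kcal/mol: a shift of -10.3 kcal/mol; so the reaction energy changes sign with the level. For this class (64 counted steps), the shift has its median at -6.6 kcal/mol; -8.6 kcal/mol to -5.0 kcal/mol holds eight of ten; this step is not among those counted; it lies under that span. For a further step of this class, the estimate of the reaction energy at B3LYP-D3(BJ)/def2-SVP is the value at B3LYP/def2-SVP less 6.6 kcal/mol, with a margin of 2.0 kcal/mol, as far as that span reaches from the median; it is the shift's spread that the margin measures: how near either level comes to the true value is another matter. On this step: 6.7 kcal/mol less 6.6 kcal/mol gives 0.1 kcal/mol; the calculation at B3LYP-D3(BJ)/def2-SVP has -3.6 kcal/mol; the difference, 3.7 kcal/mol, is outside the margin; taken over unchanged, the value at B3LYP/def2-SVP would lie 10.3 kcal/mol from the one at B3LYP-D3(BJ)/def2-SVP.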